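`C1CC1[C:8](=[CH2:9])[CH2:5][O:4][C:6]#[N:3]`

The ring in which the bonds change has six atoms, O4, C5, C8, C9, N3 and C6, and they carry their labels in the reaction `C1CC1[C:8](=[CH2:9])[CH2:5][O:4][C:6]#[N:3]>>C1CC1[C:8]([CH2:9][N:3]=[C:6]=[O:4])=[CH2:5]`. The reactant is an allyl cyanate. Its methylene carbon C5 carries O4, and O4 carries the cyano group, whose carbon C6 is triply bonded to N3. C5 is joined to C8, the middle allyl carbon, which bears a cyclopropyl group and a double bond to the methylene end C9. Across the ring, the new bond N3-C9 forms and O4-C5 breaks in the same step. At the cyanate end, C6-O4 rises to a double bond and N3-C6 drops to a double bond. In the allyl part, C5-C8 rises to a double bond and C8-C9 drops to a single bond. The product is an isocyanate: C9 now bears the nitrogen, and C5 is the new methylene end of the alkene.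

A card (a summary in numbers, counted over reactions of one class) of this reaction's class rests on 34 reactions that we have computed ourselves; each is, as drawn, a [3,3]-sigmatropic rearrangement of an allylic cyanate or thiocyanate to an isocyanate or isothiocyanate; without exception they start from an allyl cyanate. The card's reactions differ from one another in the group on the middle allyl carbon of the cyanate; in all else that is drawn they are alike. A barrier counts from the minimum at the reactant end of the path; all energies are electronic, at ωB97M-V/def2-TZVP//B3LYP-D3(BJ)/def2-SVP in the gas phase. Eight of ten barriers of the card lie between 18.8 kcal/mol and 23.4 kcal/mol; the median is 20.0 kcal/mol. As an estimate for a member left out, the median of the others has a mean absolute error of 1.3 kcal/mol; for 79% of the members it lies within two kcal/mol. Left out in its turn, this reaction is given 20.0 kcal/mol. Computed, this reaction's barrier comes to 20.5 kcal/mol. Of the card's barriers eight in ten fill a range, and this one lies inside it. At 0.5 kcal/mol too low, the estimate's miss is smaller than the card's mean error of 1.3 kcal/mol. At the saddle point, in eight of ten of the card's reactions N3-C9 measures between 2.33 Å and 2.44 Å; the card's estimate is 2.41 Å, the calculated length 2.44 Å; in eight of ten of the card's reactions O4-C5 measures between 1.97 Å and 2.07 Å; the card's estimate is 2.02 Å, the calculated length 2.02 Å.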